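Student: Here is the step I was given, `COC[C:1]1=[CH:9][C:8](=O)[C:5]1(C)C>>COC[C:1]([CH:9]=[C:8]=O)=[C:5](C)C`; how do I think it through?

Tutor: Begin with one pointed question: how far does C8-C5 have to stretch at the saddle point, and what does reaching that point cost? Read the drawing patiently. The reactant holds a four-membered ring. Walking around it, we meet C1, C9, C8 and C5. C8 carries the carbonyl oxygen, C5 carries two methyl groups, C9 carries a hydrogen, and C1 carries the methoxymethyl group. Now compare the two sides. C8-C5 breaks, and it is the one bond that is lost outright. C9-C1 drops to a single bond, C1-C5 rises to a double bond, and C8-C9 rises to a double bond. As drawn, from left to right, this step is an electrocyclic ring opening of a cyclobutenone to a vinylketene.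

Take the opening question now. The path starts from a C8-C5 distance of 1.57 Å at the reactant end of the path and reaches a C8-C5 distance of 2.10 Å at the transition state. How far has that bond come in electronic terms? The charges are IAO charges and the bond orders are of Wiberg's kind, in the IAO basis, at B3LYP-D3(BJ)/def2-SVP. C8-C5 stands at 59% of its change in bond order at the transition state, with a bond order of 0.40 for C8-C5. And what of the other three bonds, each drawn differently on the two sides? At that same point the calculation has a bond order of 1.35 for C8-C9, a bond order of 1.29 for C1-C5 and a bond order of 1.37 for C9-C1.

The two ends of the breaking bond look quite different in the drawing, one a carbonyl carbon and the other a carbon with two methyl groups. Does charge gather on either end? The path begins with C8 with a charge of 0.37 e at the reactant end of the path and C5 with a charge of 0.00 e. Next come C8 with a charge of 0.38 e at the transition state and C5 with a charge of -0.03 e.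

Where does this point lie between the two ends, and is there any intermediate stage? The saddle point is central, and the path runs in one stage.

That leaves the cost. The level is ωB97M-V/def2-TZVP//B3LYP-D3(BJ)/def2-SVP in the gas phase, the energies are given in free energy (harmonic, 1 atm) and a barrier is counted from the minimum at the reactant end of the path, unless something else is named. The climb comes out as a 31.2 kcal/mol barrier in free energy (harmonic, 1 atm) above the minimum at the reactant end of the path at ωB97M-V/def2-TZVP//B3LYP-D3(BJ)/def2-SVP in the gas phase. And where does the step end? The calculation closes it with a 0.3 kcal/mol reaction energy in free energy (harmonic, 1 atm) between the minima at the two ends of the path at ωB97M-V/def2-TZVP//B3LYP-D3(BJ)/def2-SVP in the gas phase.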